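`Cc1ccc([C:6]([CH2:7][O:8][CH:4]=[CH2:1])=[CH2:5])cc1`

The bonds of this step change in a ring of six atoms, C1, C4, O8, C7, C6 and C5, which has the shape of a chair at the transition state. The reactant is the ether `Cc1ccc([C:6]([CH2:7][O:8][CH:4]=[CH2:1])=[CH2:5])cc1`. Its oxygen, O8, stands between two carbon units. On one side lies a vinyl group: C4 bears one hydrogen and is bonded to O8, and C1 is the terminal methylene carbon, joined to C4 by a double bond. On the other side lies a unit of three carbons: C7 is a methylene carbon bonded to O8, C6 is the inner alkene carbon, and C5 is a terminal methylene carbon, joined to C6 by a double bond. These atoms form an open chain in the reactant, with C1 and C5 at its two ends. C6 carries a benzene ring with a methyl group para to C6. The other positions on the six atoms hold hydrogen. In the rearrangement, C1-C5 forms and O8-C7 breaks. C4-O8 rises to a double bond and C7-C6 rises to a double bond, while C1-C4 drops to a single bond and C6-C5 drops to a single bond. The product is the aldehyde `Cc1ccc([C:6](=[CH2:7])[CH2:5][CH2:1][CH:4]=[O:8])cc1`, an open chain of five carbons attached to the benzene ring at C6. C4 is now the aldehyde carbon, with O8 as its carbonyl oxygen, and it keeps its one hydrogen. C1 and C5 are two adjacent methylene carbons that link C4 to C6. C7 is now a terminal methylene carbon, joined to C6 by a double bond. The benzene ring stays on C6, and its methyl group stays para to C6.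
A card of this reaction's class is counted over 55 reactions that we have computed ourselves, each with a path that joins its two ends; each is, as drawn, a Claisen-type [3,3]-sigmatropic rearrangement of an allyl vinyl or allyl aryl ether, sulfide or amine; all of them are computed here along the path that passes through a chair-shaped saddle point, and start from a 5-substituted allyl vinyl ether. The level is ωB97M-V/def2-TZVP//B3LYP-D3(BJ)/def2-SVP in the gas phase, the energies are electronic, and a barrier counts from the minimum at the reactant end of the path. The card's median barrier is 30.3 kcal/mol, and eight of ten of its barriers lie between 26.8 kcal/mol and 32.8 kcal/mol. The card's test on itself: each member is left out in turn and given the median of the others; the mean absolute error is 1.9 kcal/mol, and 62% of the estimates lie within two kcal/mol. This reaction's own estimate, made without it, is 30.4 kcal/mol. The barrier from the calculation itself is 29.5 kcal/mol. Among the card's barriers this one lies inside the span that holds eight of ten. The estimate missed by 0.9 kcal/mol, too high; that is smaller than the card's mean error of 1.9 kcal/mol. At the saddle point, C1-C5 measures 2.24 Å to 2.38 Å in eight of ten of the card's reactions, 2.32 Å by the card's estimate and 2.33 Å in the calculation; O8-C7 measures 1.82 Å to 1.93 Å in eight of ten of the card's reactions, 1.90 Å by the card's estimate and 1.90 Å in the calculation. As judged by how far its bonds have changed, the saddle point is central.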